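`C[C:5](C)=[C:1](N)[CH3:7].C[C:6](C)=[CH2:2]`

Which bonds have to be made and broken among C1, C2, C5, C6, C7 and H7 in `C[C:5](C)=[C:1](N)[CH3:7].C[C:6](C)=[CH2:2]>>C[C:6](C)([CH3:2])[C:5](C)(C)[C:1](N)=[CH2:7]`? A class here gathers steps in which the same bonds change; in this step a carbon-carbon bond forms, a carbon-hydrogen bond forms, a carbon-hydrogen bond breaks, a carbon-carbon single bond becomes a double bond and two carbon-carbon double bonds become single bonds; its fellow members are steps that start from two molecules, from a public data set, recomputed here. The sorting looks at the changing bonds and at which of them share an atom, at nothing beyond in the molecules; the members hold up to 10 non-hydrogen atoms.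

Take the enamine `C[C:5](C)=[C:1]([CH3:7])N` to begin with. It has five carbons and no ring, and its double bond joins C5 to C1. C5 carries two methyl groups. C1 carries the amino group and the methyl carbon C7, and H7 is one of the three hydrogens on C7. The partner is isobutene, `[CH2:2]=[C:6](C)C`, with four carbons. Its double bond joins C6, which carries two methyl groups, to the methylene end C2.

Two bonds form. C5-C6 is the new carbon-carbon bond that ties the two molecules into one, and C2-H7 is the new bond that places the hydrogen on the methylene end. One bond breaks: C7-H7 is lost from the methyl carbon of the enamine. C5-C1 drops to a single bond, C6-C2 drops to a single bond, and C1-C7 rises to a double bond. At the saddle point the reacting atoms form a ring of six atoms, which runs C1, C5, C6, C2, H7, C7 and back to C1.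

New in the product `[CH2:7]=[C:1](N)[C:5](C)(C)[C:6](C)(C)[CH3:2]` is a link between two neighbouring quaternary carbons, C5 and C6. C6 and its three methyl carbons, C2 among them, make up a tert-butyl group on C5, and C7 is now a methylene end on C1.

On geometries from B3LYP-D3(BJ)/def2-SVP throughout: electronic energies in the gas phase, with barriers from the separated molecules. This step's barrier is 31.4 kcal/mol at B3LYP-D3(BJ)/def2-SVP and 40.2 kcal/mol at ωB97M-V/def2-TZVP: it moves by +8.8 kcal/mol. Eight of ten of the 41 steps of its class computed alike show a move between +7.5 kcal/mol and +10.1 kcal/mol, with a median of +8.4 kcal/mol: this step lies inside that span. For a next step computed alike expect the barrier at ωB97M-V/def2-TZVP within 1.7 kcal/mol of its barrier at B3LYP-D3(BJ)/def2-SVP plus the class's median: it held in eight of ten or more of these steps. On this step itself the barrier at B3LYP-D3(BJ)/def2-SVP lies 8.8 kcal/mol from the one at ωB97M-V/def2-TZVP; the median added brings it to 39.8 kcal/mol, 0.4 kcal/mol away: within the allowance. This step is itself among the 41 steps counted.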